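What do the drawings give for certain? In `N#CC[N:5]=[N+:3]=[N-:9]` N5 carries the cyanomethyl group, N3 stands in the middle of the azide, and N9 is a bare terminal nitrogen. In `C[C:7](C1CCCC1)=[CH2:8]` C7 carries a methyl group and a cyclopentyl ring, while C8 is a methylene end.

Either end of the azide can meet either end of the alkene, and the next thing to ask is which bonds each pairing makes. Joining the substituted carbon to the substituted nitrogen forms N5-C7 and N9-C8: `N#CC[N:5]=[N+:3]=[N-:9].C[C:7](C1CCCC1)=[CH2:8]>>C[C@:7]1(C2CCCC2)[N:5](CC#N)[N:3]=[N:9][CH2:8]1`. Joining the substituted carbon to the terminal nitrogen forms N9-C7 and N5-C8: `N#CC[N:5]=[N+:3]=[N-:9].C[C:7](C1CCCC1)=[CH2:8]>>C[C@:7]1(C2CCCC2)[N:9]=[N:3][N:5](CC#N)[CH2:8]1`. Either way the reacting atoms make a ring of five, C7-C8 drops to a single bond, and N5-N3 drops to a single bond. The two rings differ in placement: C7 stands beside N5 in one and beside N9 in the other.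

Can the structures alone say which pairing should have the lower barrier? The forecaster reasoned that the two alkyl groups at C7 would make the alkene electron-rich. It reasoned that the cyano group would make the azide electron-poor. The forecaster thought that positive character should settle on C7, leaving C8 as the nucleophilic end. It argued that N5 would be the nucleophilic end of the azide and N9 the electrophilic one. The forecaster argued that the natural pairing would then be N5 with C7 and N9 with C8. A cost should stand against this pairing, with the cyanomethyl group on N5 brought up to the methyl and cyclopentyl groups on C7. The forecaster judged that this cost would trim the electronic preference without removing it. The forecaster expected that a gap would remain in favour of placing C7 at N5.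

The setting, unless another is named: electronic energy, ωB97M-V/def2-TZVP//B3LYP-D3(BJ)/def2-SVP, the gas phase, with a barrier measured from the separated molecules. The ordering of the two barriers: the blind forecast that the substituted carbon at substituted nitrogen path would have the lower barrier holds: the barrier in electronic energy above the separated molecules at ωB97M-V/def2-TZVP//B3LYP-D3(BJ)/def2-SVP in the gas phase on the substituted carbon at substituted nitrogen path, 17.4 kcal/mol, is lower than that on the substituted carbon at terminal nitrogen path, 18.6 kcal/mol. The blind forecast of 2.0 kcal/mol for the gap by which the substituted carbon at substituted nitrogen path would lie below the other, both barriers taken in electronic energy above the separated molecules at ωB97M-V/def2-TZVP//B3LYP-D3(BJ)/def2-SVP in the gas phase, came out 0.8 kcal/mol too large, which counts as a hit.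

With both barriers in hand, what does the calculation make of the fork? The substituted carbon at substituted nitrogen path is favoured over the substituted carbon at terminal nitrogen path, of the paths computed: the barrier in electronic energy above the separated molecules at ωB97M-V/def2-TZVP//B3LYP-D3(BJ)/def2-SVP in the gas phase of the substituted carbon at substituted nitrogen path lies 1.2 kcal/mol below that of the substituted carbon at terminal nitrogen path.

What do the forming bonds look like at each transition state? The bond orders are of Wiberg's kind, in the IAO basis, at B3LYP-D3(BJ)/def2-SVP. Take the pairing of C7 with N5. N5-C7 stands at 27% of its change in bond order at the transition state of the substituted carbon at substituted nitrogen path, and N9-C8 stands at 39% of its change in bond order. Now take the pairing of C7 with N9. N5-C8 stands at 32% of its change in bond order at the transition state of the substituted carbon at terminal nitrogen path, and N9-C7 stands at 33% of its change in bond order.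

And the average over the two forming bonds? The mean share of their change in bond order that the two forming bonds have made at the transition state of the substituted carbon at terminal nitrogen path, 32%, and that at the transition state of the substituted carbon at substituted nitrogen path, 33%, are about the same. How evenly are the two bonds being made within each transition state? The synchronicity at the transition state of the substituted carbon at terminal nitrogen path, 0.98, is larger than that at the transition state of the substituted carbon at substituted nitrogen path, 0.82. Where does each transition state stand on its path as a whole? The transition state is early in both paths.

Are the two rings at the end of the paths alike in energy? The reaction energy in electronic energy between the separate, relaxed molecules of the two sides at ωB97M-V/def2-TZVP//B3LYP-D3(BJ)/def2-SVP in the gas phase on the substituted carbon at terminal nitrogen path, -36.5 kcal/mol, is lower than that on the substituted carbon at substituted nitrogen path, -34.1 kcal/mol.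

How much hangs on the method? A second reading of the barriers comes from the method used for the geometries: the barrier in electronic energy above the separated molecules at B3LYP-D3(BJ)/def2-SVP in the gas phase on the substituted carbon at terminal nitrogen path, 12.2 kcal/mol, is higher than that on the substituted carbon at substituted nitrogen path, 10.1 kcal/mol.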